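Bonds to make, by label, in `CCC[C:5](=[C:4]=[O:8])[C:6](C)=[O:9].C[C:10]#[CH:2]>>CCC[c:5]1[c:4](=[O:8])[c:10](C)[cH:2][o:9][c:6]1C`: O9-C2 and C4-C10, with no bond to break outright. The step drawn here, read from left to right, is a [4+2] cycloaddition of an alpha-oxoketene with an alkyne to a 4H-pyran-4-one.

On the left, the alpha-oxoketene is a chain of C5, C4 and O8 joined by two double bonds, with a propyl group on C5 and an acetyl group as its other substituent: C6 carries a methyl group and is double-bonded to O9. The alkyne is propyne, with C2 as its terminal carbon, carrying one hydrogen, and C10 carrying a methyl group. On the right stands one molecule, built on a six-membered ring of five carbons and one oxygen. Around the ring the atoms run O9, C2, C10, C4, C5, C6, and O8 is the carbonyl oxygen on C4. The new O9-C2 bond ties the acetyl oxygen to the hydrogen-bearing end of the alkyne; the new C4-C10 bond ties the central ketene carbon to its methyl-bearing end. C5-C4 drops to a single bond, O9-C6 drops to a single bond, and C6-C5 rises to a double bond. C2-C10, a triple bond on the left, is a double bond on the right.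

A reaction energy is the difference between the separate, relaxed molecules of the two sides; all energies are electronic energies in the gas phase; only the level of the energy changes: the geometries are those of B3LYP-D3(BJ)/def2-SVP. The reaction energy of this step is -63.6 kcal/mol at B3LYP-D3(BJ)/def2-SVP, -54.9 kcal/mol at B3LYP-D3(BJ)/def2-TZVP, a shift of +8.7 kcal/mol. Over 277 counted steps of this class, the median shift is +7.7 kcal/mol, with eight of ten between +7.0 kcal/mol and +8.8 kcal/mol; this step, one of those counted, lies inside that span. For a further step in this class, add 7.7 kcal/mol to the value at B3LYP-D3(BJ)/def2-SVP, and the result estimates its reaction energy at B3LYP-D3(BJ)/def2-TZVP, allowing 1.1 kcal/mol, that span's farthest reach from its median; the margin tells how well the one level can stand in for the other in this class, not how accurate either is. This step by the rule: -63.6 kcal/mol plus 7.7 kcal/mol comes to -55.9 kcal/mol; the calculation at B3LYP-D3(BJ)/def2-TZVP has -54.9 kcal/mol; the difference, 1.0 kcal/mol, is inside the margin.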